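`CC[C:4]#[N+:1][CH2-:7].CNC(=O)[CH:9]=[CH2:8]>>CC[C:4]1=[N:1][CH2:7][CH2:8][C@H:9]1C(=O)NC`

`CC[C:4]#[N+:1][CH2-:7].FC(F)(F)[CH:9]=[CH2:8]>>CC[C:4]1=[N:1][CH2:7][CH2:8][C@@H:9]1C(F)(F)F`

The two reactions shown share their class: either one, taken from left to right as drawn, is a 1,3-dipolar cycloaddition of a nitrile ylide to an alkene.

One group is swapped between the two: the methylcarbamoyl member has a methylcarbamoyl group on C9, and the trifluoromethyl member has a trifluoromethyl group on that same atom. Left-hand side, both members: two separate molecules. One is the nitrile ylide, with C4 triple-bonded to N1, N1 singly bonded to C7, a formal plus on N1 and a formal minus on C7. The other is the alkene, with C9 double-bonded to C8. Right-hand side, both members: one neutral molecule with a five-membered ring. The ring runs from C4 through N1, C7, C8 and C9 and back to C4. New on the right are the C4-C9 bond and the C7-C8 bond. C9-C8 drops to a single bond. The triple bond between C4 and N1 is gone, with a double bond drawn there instead, and both formal charges are gone too. Position of the changed group: on the left it sits directly on C9, an alkene carbon. On the right it sits directly on C9 as a ring carbon, at one end of the new C4-C9 bond.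

Which member has the lower, that is the more negative, reaction energy is said only for differences above 1.0 kcal/mol; for both members the reaction energy is taken between the separate, relaxed molecules of the two sides, right-hand side less left-hand side; only the level changes; the reaction energies stay electronic and in the gas phase; reactants and products keep the structures optimised at B3LYP-D3(BJ)/def2-SVP, at whichever level their energy is computed.

The methylcarbamoyl member's reaction energy at M06-2X/def2-TZVP amounts to -74.5 kcal/mol, the trifluoromethyl member's to -77.3 kcal/mol: the trifluoromethyl member is lower in reaction energy by 2.8 kcal/mol.

At ωB97M-V/def2-TZVP the reaction energy of the methylcarbamoyl member is -78.3 kcal/mol and that of the trifluoromethyl member -80.9 kcal/mol; the difference comes to 2.6 kcal/mol, and the lower value belongs to the trifluoromethyl member.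

Subtracting the methylcarbamoyl member's reaction energy from the trifluoromethyl member's gives the energy of a formal exchange: the trifluoromethyl member's reaction forwards, the methylcarbamoyl member's backwards.

The step from M06-2X/def2-TZVP to ωB97M-V/def2-TZVP changes the reaction energy of the methylcarbamoyl member by -3.8 kcal/mol and that of the trifluoromethyl member by -3.6 kcal/mol; with its sign, the difference is -2.8 kcal/mol before and -2.6 kcal/mol after the change, 0.2 kcal/mol apart.

Within the class (328 counted pairs from 315 reactions), a reaction energy shifts by 3.7 kcal/mol in the median, a difference by 0.2 kcal/mol (sizes only); eight in ten differences change by 0.4 kcal/mol at most; for the 211 pairs that can be ranked at M06-2X/def2-TZVP, the ranking at ωB97M-V/def2-TZVP is the same in 201, reversed in none and too close to call in 10; the pairs counted for the class include this pair.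

Looking ahead to the next pair of this class, carry the difference at M06-2X/def2-TZVP over unchanged; eight times out of ten the difference at ωB97M-V/def2-TZVP lies within 0.4 kcal/mol of that; of the 211 ranked pairs the ranking survives in 201; one reaction energy alone shifts by 3.7 kcal/mol in the median, at least double the 0.2 kcal/mol of a difference; whether either level is right in itself, these counts do not say.

For this pair the rule is off by 0.2 kcal/mol, a miss within the 0.4 kcal/mol that covers eight pairs in ten; the ranking is the same both times: the trifluoromethyl member lies lower at M06-2X/def2-TZVP and at ωB97M-V/def2-TZVP.

How often such an estimate holds was counted on some computed cases of the class; for further cases it may hold less often.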